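Put yourself in the forecaster's seat. What could it see? The drawn structures, the list of bonds that change, and the level and medium that were asked about. What could it not see? Any number from the calculation.

Here is the step: `O=[CH:5][CH2:3][C:7]#[C:1][CH2:2]O>>O=[CH2:5].O[CH:2]=[C:1]=[C:7]=[CH2:3]`. Read it off the drawing with me. The reactant `O=[CH:5][CH2:3][C:7]#[C:1][CH2:2]O` carries an aldehyde carbon C5 on the methylene carbon C3, then the alkyne carbons C7 and C1, then the carbinol carbon C2 with its hydroxyl group and H2. Between reactant and products C2-H2 breaks, C3-C5 breaks, and C5-H2 forms. C2-C1 rises to a double bond, C1-C7 drops to a double bond, and C7-C3 rises to a double bond. The reacting atoms H2, C2, C1, C7, C3 and C5 form a ring of six at the transition state. The products are `C=O` and `C=C=C=CO`.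

How did the forecast run? The forecaster reasoned that C5 keeps its carbon-oxygen double bond and so would win no new pi bonding to pay for the loss of its carbon neighbour. The forecaster judged the cumulated triene to be much less stable than the alkyne, so the product side should lie well above the reactant. The forecaster thought that the hydroxyl group would weaken the bond from C2 to H2 somewhat, and that the formyl group would ease the stretching of the bond from C3 to C5. Neither effect was expected to compensate for building the cumulene. On the barrier, then, the forecaster expected a costly step. The forecaster argued that a strongly uphill step should have a transition state like its products. It therefore expected a considerably elongated bond from C2 to H2, a long distance from C3 to C5, and a late transition state.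

Now to the calculation, geometry before energy. In the reactant it gives C2-H2 measuring 1.10 Å in the reactant as the data set optimised it and C3-C5 measuring 1.54 Å. The saddle point shows lengths of 1.42 Å for C5-H2 and 1.36 Å for C2-H2 and 2.01 Å for C3-C5 at the transition state. For the new bond the calculation gives C5-H2 measuring 1.11 Å in the products as the data set optimised them together.

How far has each bond come? A word on terms: by bond order is meant the Wiberg bond order in the IAO basis, by charge the IAO charge, at B3LYP-D3(BJ)/def2-SVP on the data set's geometries. On the two breaking bonds, C2-H2 has made 46% of its change in bond order at the transition state, and C3-C5 has made 48% of its change in bond order. For the forming bond, C5-H2 has made 47% of its change in bond order. The calculation also gives a synchronicity of 0.99 at the transition state. What about the carbon chain between them? There the calculation finds a C2-C1 bond order of 1.17 at the transition state, a C1-C7 bond order of 2.37 and a C7-C3 bond order of 1.38.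

Now you need energies, and with them a convention: unless something else is named, an energy here is an electronic energy at B97-D3/def2-mSVP in the gas phase, and a barrier is counted from the reactant as the data set optimised it. The energies at B97-D3/def2-mSVP are those of the data set of Grambow, Pattanaik and Green; the set checked that the motion of the imaginary mode fits the bonds that change and reports no path followed down from the saddle point; bond orders, charges and any energy named at B3LYP-D3(BJ)/def2-SVP are ours, on the data set's geometries. The calculation gives a 62.1 kcal/mol barrier in electronic energy at B97-D3/def2-mSVP in the gas phase (above the reactant as the data set optimised it). Across the step it gives a reaction energy of 12.2 kcal/mol in electronic energy at B97-D3/def2-mSVP in the gas phase (between the two sides as the data set optimised them). For the way back it gives a reverse barrier of 49.8 kcal/mol in electronic energy at B97-D3/def2-mSVP in the gas phase (above the products as the data set optimised them together, as one complex).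

So let us go through the guesses one by one. On the height of the barrier: the blind forecast of 65.0 kcal/mol for the barrier in electronic energy at B97-D3/def2-mSVP in the gas phase (above the reactant as the data set optimised it) came out 2.9 kcal/mol too high. On the bond that gives up the hydrogen: the blind forecast of 1.45 Å for C2-H2 at the transition state came out 0.09 Å too long, which counts as a hit. On the carbon-carbon bond that breaks: the forecast of 2.10 Å for C3-C5 came out 0.09 Å too long, which counts as a hit. And on the look of the saddle point: the blind forecast that the transition state would be late does not hold: the transition state is central. A second calculation, at the more reliable ωB97M-V/def2-TZVP//B3LYP-D3(BJ)/def2-SVP, gives this step a forward barrier of 84.8 kcal/mol and a reaction energy of +26.1 kcal/mol.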